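Start with the groups on the reacting atoms as drawn. In the reactant `CC(C)(C)/[CH:4]=[CH:5]/[CH2:7][Si:9](F)(F)F`, a tert-butyl group sits on C4 and a trifluorosilyl group sits on C7; the product drawn is `CC(C)(C)[C@H:4]([CH:5]=[CH2:7])[Si:9](F)(F)F`.

The step drawn here, read from left to right, is a 1,3-silyl shift of an allylsilane.

The reactant is an open-chain alkene, and the product is an isomer of it. The three reacting carbons form a chain: C4, C5, C7. C4 and C5 are the two ends of the double bond, and each bears one hydrogen. That double bond is drawn trans, with the tert-butyl group on C4 and the carbon C7 on C5 as its two substituents. C7 is a methylene carbon with two hydrogens, joined to C5 on one side and to Si9 on the other. Si9 bears three fluorine atoms, and C7 is its one carbon neighbour. The central carbon of the tert-butyl group bears three methyl groups and carries no hydrogen.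

Four bonds change between the labelled atoms. Si9-C7 breaks. Si9-C4 forms. C7-C5 rises to a double bond. C5-C4 drops to a single bond. The three fluorine atoms stay on Si9, the tert-butyl group stays on C4, and every hydrogen stays on its carbon.

What is new in the product is the bond from silicon to C4 and a terminal vinyl group made of C5 and C7, with C7 as its methylene end. C4 now bears a hydrogen, the tert-butyl group, the trifluorosilyl group and the vinyl group. These are four different groups, so C4 is a stereocentre, and it is drawn with one configuration.

Both barriers count from the reactant at its lowest located minimum, at B3LYP-D3(BJ)/def2-SVP in the gas phase, with geometries and harmonic frequencies of that level; in this class one molecule passes through the saddle point.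

Vibrations keep half a quantum each even at absolute zero: the zero-point energy; its change on the way to the saddle point goes into the barrier.

This reaction's barrier: 45.8 kcal/mol in electronic energy, 45.2 kcal/mol with zero-point energy; the correction is -0.6 kcal/mol.

Four in five of 145 counted reactions of the class show a correction from -1.3 kcal/mol to -0.9 kcal/mol, median -1.1 kcal/mol.

Taking 1.1 kcal/mol off the electronic barrier of each of these reactions gave the one with zero-point energy to within 0.2 kcal/mol in at least four cases in five: the margin to keep.

What the median correction gives here, 44.7 kcal/mol, misses the computed 45.2 kcal/mol by 0.5 kcal/mol: outside the margin.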